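The case is drawn as `C[C:4]#[N+:2][O-:9].COC(=O)[C:1]#[C:8]C(F)(F)F>>COC(=O)[c:1]1[c:4](C)[n:2][o:9][c:8]1C(F)(F)F`.

The step drawn here, read from left to right, is a 1,3-dipolar cycloaddition of a nitrile oxide to an alkyne.

In the nitrile oxide, a methyl group sits on C4, which is joined by a triple bond to N2. N2 carries a formal positive charge and has a single bond to O9, which carries a formal negative charge. The alkyne has two different ends: C1 bears a methyl ester group, attached through its carbonyl carbon, and C8 bears a trifluoromethyl group. Two bonds form, C4-C1 and O9-C8. The carbon of the nitrile oxide is thereby joined to the alkyne carbon that bears the ester group, and its oxygen to the alkyne carbon that bears the trifluoromethyl group. C4-N2 and C1-C8, each a triple bond in its reactant, stand as ring bonds in the product. The product ring runs C1, C4, N2, O9, C8, five atoms in all, and its drawing carries no formal charge.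

The level is B3LYP-D3(BJ)/def2-SVP throughout, and the kind of energy is electronic; the zero of every barrier is the separated molecules; the structures are the gas-phase ones throughout, and a solvent model is laid on them in single-point calculations.

The barrier of this step is 5.0 kcal/mol in the gas phase, 6.9 kcal/mol in a conductor-like polarizable continuum model of acetonitrile, and the shift is +1.9 kcal/mol.

Across the 285 steps counted in this class, the same change of medium shifts the barrier by +2.0 kcal/mol in the median, and by +1.1 kcal/mol to +2.9 kcal/mol in eight of ten; this step belongs to those counted and lies within that span.

Should a further step of the class come up, add 2.0 kcal/mol to the value in the gas phase, and the result estimates that step's barrier in the conductor-like model of acetonitrile; the margin on that is 0.9 kcal/mol, the span's greatest distance from the median; the margin is on the shift alone, not on how true the continuum model is.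

On the present step 5.0 kcal/mol plus 2.0 kcal/mol comes out at 7.0 kcal/mol; the barrier computed in the conductor-like model of acetonitrile is 6.9 kcal/mol, a distance of 0.1 kcal/mol, inside the margin; without the 2.0 kcal/mol of the rule the gap is 1.9 kcal/mol.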